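`CC(C)O[C@@H:3]1[CH2:2][CH2:6][C:4]1=O`

C3-C2, C6-C4, C3-C4 and C2-C6 are the four bonds to look at: which have to be made and which broken in `CC(C)O[C@@H:3]1[CH2:2][CH2:6][C:4]1=O>>CC(C)O[CH:3]=[C:4]=O.[CH2:2]=[CH2:6]`?

As drawn, from left to right, this step is a [2+2] cycloreversion of a cyclobutanone to a ketene and an alkene.

Two bonds break, C3-C2 and C6-C4. No bond forms between atoms that are apart on the left. C3-C4 rises to a double bond, and C2-C6 rises to a double bond.

What is the molecule on the left? `CC(C)O[C@@H:3]1[CH2:2][CH2:6][C:4]1=O` is a cyclobutanone with a four-membered ring of C3, C2, C6 and C4. C4 is the carbonyl carbon, and C2 and C6 are methylene carbons. C3 carries an isopropoxy group through its oxygen, along with one hydrogen, and is drawn as a stereocentre.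

What stands on the right? There are two molecules. `CC(C)O[CH:3]=[C:4]=O` is the ketene; C3 is doubly bonded to C4 and carries no stereocentre as drawn. `[CH2:2]=[CH2:6]` is the alkene, ethene, built from C2 and C6.

The geometries, the harmonic frequencies and the energies all come from one level, B3LYP-D3(BJ)/def2-SVP in the gas phase; in this class one molecule becomes two; for both reaction energies the reactant side's energy is taken off the product side's: a difference between the separate, relaxed molecules of the two sides. A correction of -4.7 kcal/mol leads from this step's reaction energy of 39.5 kcal/mol in electronic energy to 34.8 kcal/mol with zero-point energy.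

Every vibration keeps some energy even at absolute zero, its zero-point energy; where one molecule splits, some of its vibrations turn into translation and rotation of the two parts, which takes from the product side's zero-point energy. Across all classes, over 8,144 computed steps in which one molecule becomes two (none larger than 24 non-hydrogen atoms), around a median of -3.8 kcal/mol, four in five of the corrections lie from -5.0 kcal/mol to -2.4 kcal/mol; without a class to go by, the estimate is the electronic reaction energy less 3.8 kcal/mol, give or take 1.4 kcal/mol.

Narrowed to this class (53 counted steps) the median correction is -4.6 kcal/mol and four in five fall between -5.0 kcal/mol and -4.4 kcal/mol; the step told here stands inside that range. The finer rule puts the reaction energy with zero-point energy of a further step of the class at its electronic reaction energy less 4.6 kcal/mol, margin 0.4 kcal/mol, that range's farthest reach from its median; a margin here is on the correction alone, not on the reaction energy's own accuracy.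

On this step the coarser rule gives 35.7 kcal/mol against 34.8 kcal/mol computed: 0.9 kcal/mol apart, inside the coarser rule's margin of 1.4 kcal/mol. The class's rule yields 39.5 kcal/mol less 4.6 kcal/mol, that is 34.9 kcal/mol, and leaves 0.1 kcal/mol to the computed 34.8 kcal/mol: inside the class's margin of 0.4 kcal/mol; the nearer estimate is the class's.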